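The same atoms, the same bonds and the same stereocentre stand on both sides of this step, and the methylfuran, the fused thiophene and pyrimidinone rings and the saturated ring of five atoms all stay in place: `[CH2:2]1[N:5]([C:4]([CH3:6])=[O:3])[CH2:1]C[C@H]1Cn1cnc2c(c(-c3oc(C)cc3)cs2)c1=O`. The moving part is C4-N5, the bond that joins the acetyl carbonyl carbon to the nitrogen of the saturated ring. What happens here is a turn about the carbon-nitrogen bond in a tertiary amide. C1 and C2 are the ring carbons bonded to N5, and C2 is the one bonded to the ring carbon that carries the fused heterocycle through a methylene link. Energies and geometries were computed with OrbMol v2, which is a neural network potential.

Given the kind of step, the drawing and a short note on the start, and no number, the forecaster reasoned that turning C4-N5 had to break the overlap between the nitrogen lone pair and the carbonyl, and that losing this donation made up almost the whole barrier. The ring tied back C1 and C2, which in the forecaster's view kept N5 close to planar at the start and gave good donation, at slightly greater cost than in the open-chain dimethyl amide. The branch beyond C2 pointed away from the acetyl group, so the forecaster took the rotamers to be almost equal in energy and the ring substituent to matter little for the barrier. The methyl carbon C6 pressed mildly on whichever ring carbon faced it, and the forecaster let the relief of this at the saddle take a little off the barrier. With nothing around the molecule to stabilise its polar starting form, the barrier stayed moderate in this reckoning. The forecaster gave the saddle a pyramidal N5 with its lone pair pointing away from O3, and pictured C4-N5 stretching almost to a single bond.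

Barriers start from the starting form, as gas-phase electronic energy. Turning the acetyl group takes a 16.0 kcal/mol barrier. The barrier is that of a single initial conformer. On the barrier the forecaster named 17.5 kcal/mol, which is 1.5 kcal/mol too high. OrbMol v2 mimics ωB97M-V in def2-TZVPD. The end lies at -0.5 kcal/mol against the start, which counts as level. At the outset C2 stands on the side of O3, and at the finish C1 does. The dihedral angle O3-C4-N5-C1 goes from about -175° through 59° at the top to about 0°. At the outset the dihedral angle O3-C4-N5-C2 is about -5°, at the top -57°, at the finish about 180°. At the top C2 and C1 straddle the carbonyl plane and lean toward O3. At the top C4-N5 is 1.45 Å; it is 1.36 Å at the outset and 1.36 Å at the finish. The guess of 1.44 Å for the axis at the saddle point turned out 0.01 Å too short. At the top the angle sum at N5 comes to about 330°; it is 359° at the outset and 360° at the finish. At the outset C4-O3 is 1.22 Å, at the top 1.20 Å, at the finish 1.22 Å. At the top C4-C6 measures 1.50 Å; it is 1.51 Å at the outset and 1.51 Å at the finish. Only one of the two paths over the top was followed.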